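`C/[N:4]=[C:5](C1OCCO1)/[CH:2]=[C:1](/C)[O:3][C:6](C)=O>>C[N:4](/[C:5](C1OCCO1)=[CH:2]\[C:1](C)=[O:3])[C:6](C)=O`

`C/[N:4]=[CH:5]/[CH:2]=[C:1](/C)[O:3][C:6](C)=O>>C[N:4](/[CH:5]=[CH:2]\[C:1](C)=[O:3])[C:6](C)=O`

Read from left to right, both reactions drawn here are of one class: each is a 1,5-shift of an acyl group from oxygen to nitrogen.

The single change between the two structures is the group on C5: the 1,3-dioxolan-2-yl member carries a 1,3-dioxolan-2-yl group there, and the hydrogen member carries a hydrogen atom. The 1,3-dioxolan-2-yl group is a ring of five atoms, three carbons and two oxygens, attached through the carbon that stands between the two oxygens. Everything else in the two reactants is alike. Each reactant is an imine joined to an enol acetate. In the imine part, N4 carries a methyl group and is double-bonded to C5. C5 is joined by a single bond to C2, and C2 is double-bonded to C1. C1 carries a methyl group and O3, and O3 carries an acetyl group through its carbonyl carbon, C6.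

In both members the acetyl group changes partner: N4-C6 forms and O3-C6 breaks. Along the chain between those two atoms, C1-O3 rises to a double bond, C2-C1 drops to a single bond, C5-C2 rises to a double bond and N4-C5 drops to a single bond. C5 takes part in neither the bond that forms nor the bond that breaks; it stands next to N4, the atom that gains the new bond. Each product is a methyl ketone at C1 with an amide at N4, which bears its methyl group and the acetyl group.

Every barrier below is computed at B3LYP-D3(BJ)/def2-SVP in the gas phase; either member's barrier starts from the reactant at its lowest located minimum; one set of geometries, from B3LYP-D3(BJ)/def2-SVP, serves both kinds of energy, and the harmonic frequencies come from there too; a gap is called only where it is larger than 1.0 kcal/mol; for the free energies every molecule counts as an ideal gas at 1 atm and 298.15 K.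

The 1,3-dioxolan-2-yl member comes to a barrier of 6.9 kcal/mol in electronic energy, the hydrogen member to one of 8.2 kcal/mol; the 1,3-dioxolan-2-yl member's is the lower by 1.3 kcal/mol.

The barriers in free energy are 8.2 kcal/mol for the 1,3-dioxolan-2-yl member and 10.3 kcal/mol for the hydrogen member; the gap is 2.1 kcal/mol, and the lower barrier is the 1,3-dioxolan-2-yl member's.

The barriers move by +1.3 kcal/mol for the 1,3-dioxolan-2-yl member and by +2.1 kcal/mol for the hydrogen member between electronic energy and free energy; with its sign, as the hydrogen member's barrier less the 1,3-dioxolan-2-yl member's, the gap reads +1.3 kcal/mol and then +2.1 kcal/mol: a move of 0.8 kcal/mol.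

Among 171 counted pairs that 150 reactions of the class form, the same change of the kind of energy moves a barrier by 2.2 kcal/mol in the median and a pair's gap by 0.4 kcal/mol, sizes without sign; eight of ten gaps move by 1.0 kcal/mol or less; 104 of the pairs have a gap that is called in electronic energy: in free energy the order is kept in 93 of these, turned round in none and too close to call in 11; the count holds this pair too.

Where a further pair of the class comes in, the gap in free energy is estimated as the gap in electronic energy, plus or minus 1.0 kcal/mol in eight cases of ten; against a gap's 0.4 kcal/mol, a barrier's own median move is 2.2 kcal/mol: twice as much or more; how true the harmonic treatment is lies outside these numbers.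

This pair's own move of the gap, 0.8 kcal/mol, lies within the 1.0 kcal/mol of eight in ten; the pair's order holds: the 1,3-dioxolan-2-yl member has the lower barrier in electronic energy and in free energy.

How often such an estimate holds was counted on some computed cases of the class; for further cases it may hold less often.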